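`O=[N+]([O-])c1ccc(-c2cc[c:1]([N+:6]#[C-:8])cc2)cc1`

Question: what stands at C1, N6 and C8 on each side of the step, and which bonds between these atoms are new or gone?

C1 is a ring carbon that carries the isocyano group through N6, with C8 at the outer end of that group, in the reaction `O=[N+]([O-])c1ccc(-c2cc[c:1]([N+:6]#[C-:8])cc2)cc1>>O=[N+]([O-])c1ccc(-c2cc[c:1]([C:8]#[N:6])cc2)cc1`. The step drawn here, read from left to right, is a rearrangement of an isocyanide to a nitrile.

The molecule on the left is a biphenyl: two six-membered benzene rings joined by one carbon-carbon single bond. One ring bears a nitro group para to that link, and the other bears the isocyano group at C1, para to the link as well. C1 has no hydrogen; its neighbours are two ring carbons and N6. N6 is triply bonded to C8 and carries a formal positive charge. C8 is the terminal atom, bonded to N6 alone, and carries a formal negative charge.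

The molecule on the right is a biphenyl nitrile, with a cyano group at C1. In this group C8 is the atom bonded to the ring, and N6 is the terminal atom, bonded to C8 alone. Neither C8 nor N6 carries a formal charge on this side. C1-C8 is the new bond on the product side, and C1-N6 breaks.

The geometries come from B3LYP-D3(BJ)/def2-SVP and stay the same at both levels; all energies are electronic energies in the gas phase; reaction energies are differences between the reactant and the product, each at its lowest located minimum. For this step the calculation gives a reaction energy of -19.1 kcal/mol at B3LYP-D3(BJ)/def2-SVP and of -19.6 kcal/mol at ωB97M-V/def2-TZVP: the reaction energy shifts by -0.5 kcal/mol. Among the 192 steps counted for this class, shifts run from -0.6 kcal/mol to -0.3 kcal/mol in eight cases of ten, with a median of -0.5 kcal/mol; this step, one of those counted, lies inside that span. As to a further step of the class, take 0.5 kcal/mol off the value at B3LYP-D3(BJ)/def2-SVP, and the result estimates that step's reaction energy at ωB97M-V/def2-TZVP, give or take 0.2 kcal/mol, that span's farthest reach from its median; it is the shift's spread that the margin measures: how near either level comes to the true value is another matter. Worked on this step, -19.1 kcal/mol less 0.5 kcal/mol makes -19.6 kcal/mol: the value at ωB97M-V/def2-TZVP, to the tenth.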